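Student: Which bonds change in this step, and what sits at the atoms where they break?

Tutor: Start from the drawing, `N#C[C:2]1=[C:8](C#N)[C@@:7]2(c3ccoc3)[CH:9]=[CH:11][C@@H:1]1[CH2:4][CH2:5]2>>N#C[c:2]1[c:8](C#N)[c:7](-c2ccoc2)[cH:9][cH:11][cH:1]1.[CH2:4]=[CH2:5]`, and from the two atoms where the carbon-carbon bonds break: C7 carries a furan ring, bonded through a beta carbon, and C1 carries a hydrogen. The step drawn here, read from left to right, is a retro-Diels-Alder loss of an alkene from a bicyclooctadiene to an arene. C7 and C1 are the two bridgeheads of the reactant, and three bridges run between them. One bridge is the double bond between C8 and C2, where each carbon bears a cyano group, with C8 bonded to C7 and C2 bonded to C1. Another is the double bond between C9 and C11, with one hydrogen on each carbon, C9 bonded to C7 and C11 bonded to C1. The remaining bridge is a saturated pair of methylene groups, C5 bonded to C7 and C4 bonded to C1. Two bonds break, C7-C5 and C1-C4. C4-C5 rises to a double bond, and this pair of carbons leaves as ethene. C7-C8, C7-C9, C2-C1 and C1-C11 gain double-bond character, and C8-C2 and C11-C9 become bonds of the benzene ring of the arene.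

A solvent model enters by single points alone, on the geometries optimised in the gas phase; the barriers told here are electronic energies, all at B3LYP-D3(BJ)/def2-SVP; a barrier is counted from the reactant at its lowest located minimum. From the gas phase to a conductor-like polarizable continuum model of toluene this step's barrier goes from 27.6 kcal/mol to 27.7 kcal/mol: a change of +0.1 kcal/mol. Among the steps counted for the class, 158 in all, a median shift of -0.4 kcal/mol is found, and a span of -0.6 kcal/mol to -0.1 kcal/mol for eight of ten; this step is one of the counted; it lies above that span. For a further step that belongs to this class, take 0.4 kcal/mol off its barrier in the gas phase to estimate the one in the conductor-like model of toluene; the margin on that is 0.3 kcal/mol, the span's greatest distance from the median; the margin tells how well the one medium's barrier can stand in for the other's, nothing on the continuum model's accuracy; the margin of this class is larger than half of its median shift (0.3 kcal/mol against 0.4 kcal/mol): in eight of ten counted steps the barrier shifts the same way, by -0.6 kcal/mol at one end and -0.1 kcal/mol at the other. For the step at hand, 27.6 kcal/mol less 0.4 kcal/mol gives 27.2 kcal/mol; the calculation in the conductor-like model of toluene gives 27.7 kcal/mol; the two lie 0.5 kcal/mol apart, outside the margin; with nothing taken off the gap would be 0.1 kcal/mol: on this step the rule does worse than leaving the barrier as it is. On the same geometries the more reliable ωB97M-V/def2-TZVP gives this step a gas-phase barrier of 34.8 kcal/mol.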